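What is the barrier of this step, `CC(C)C[C:5]1=[C:7](Cl)[C:10](=[O:3])[C:8](=[O:4])[O:9]1>>CC(C)C[C:5]([C:7](Cl)=[C:10]=[O:3])=[O:9].[C-:8]#[O+:4]`, and what do I allow for on a next step of its class?

Two bonds have to break, O9-C8 and C8-C10. O9-C5 rises to a double bond, C10-C7 rises to a double bond, C8-O4 rises to a triple bond, and C7-C5 drops to a single bond. The step drawn here, read from left to right, is a loss of carbon monoxide from a furan-2,3-dione to an alpha-oxoketene.

Look at the reactant on its own, `CC(C)C[C:5]1=[C:7](Cl)[C:10](=[O:3])[C:8](=[O:4])[O:9]1`. It is a five-membered ring, and going round it you meet O9, C5, C7, C10 and C8, with C8 bonded back to O9. C5 and C7 share the one carbon-carbon double bond of the ring. C5 carries the isobutyl group, a methylene linked to a carbon with two methyl groups, and it is also bonded to the ring oxygen O9. C7 carries a chlorine atom. C10 and C8 are bonded to each other, and each of them is a carbonyl carbon: C10 bears O3, and C8 bears O4 and the ring oxygen O9.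

Two molecules stand on the right. One is the open chain `CC(C)C[C:5](=[O:9])[C:7](Cl)=[C:10]=[O:3]`, in which C5 is now a ketone carbon bearing O9 and the isobutyl group, and C7 links that ketone carbon to the new ketene unit, with its chlorine still in place. The other is `[C-:8]#[O+:4]`, made of C8 and O4 alone. C10-O3 is drawn as a double bond on both sides of the arrow.

Electronic energies in the gas phase, barriers from the reactant at its lowest located minimum; both levels on geometries from B3LYP-D3(BJ)/def2-SVP.

This step's barrier is 32.1 kcal/mol at B3LYP/def2-SVP and 31.3 kcal/mol at B3LYP-D3(BJ)/def2-SVP: it moves by -0.8 kcal/mol. Eight of ten of the 219 steps of its class computed alike show a move between -1.0 kcal/mol and -0.2 kcal/mol, with a median of -0.5 kcal/mol: this step lies inside that span. The class's median move, -0.5 kcal/mol, is small: what counts on a next step of this class computed alike is the allowance: the barrier at B3LYP/def2-SVP with the median added came within 0.5 kcal/mol of the barrier at B3LYP-D3(BJ)/def2-SVP in eight of ten or more of these steps. Held against this step: the sum, 31.6 kcal/mol, lies 0.3 kcal/mol from the barrier at B3LYP-D3(BJ)/def2-SVP, 31.3 kcal/mol: inside the allowance.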